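What happens to the bonds in `CC(=O)N(C)[C:7]1=[CH:5][C@@H:6](C)[O:9][C:4](=O)[CH2:2]1>>CC(=O)N(C)[C:7](/[CH:5]=[CH:6]/C)=[CH2:2].O=[C:4]=[O:9]`, and how high is the barrier for it?

Two bonds have to break, C2-C4 and C6-O9, and no bond between new partners has to be made. All the remaining change lies in the bond order along links that already exist. C2-C7 rises to a double bond. C5-C6 rises to a double bond. O9-C4 rises to a double bond. C7-C5 drops to a single bond.

Now walk round the reactant, `CC(=O)N(C)[C:7]1=[CH:5][C@@H:6](C)[O:9][C:4](=O)[CH2:2]1`. It is a six-membered ring of five carbons and one oxygen, and the ring runs C7, C5, C6, O9, C4, C2 and back to C7. C7 carries the nitrogen of the amide, and that nitrogen also bears a methyl group and an acetyl group. C7 and C5 share the ring's double bond, and C5 carries one hydrogen. C6 carries a methyl group and one hydrogen, and it is the stereocentre of the molecule. O9 is the ring oxygen of a cyclic ester, and C4 is its carbonyl carbon, with a second oxygen outside the ring. C2 is a methylene group between C4 and C7.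

Now look at what the two breaks do. Cutting C2-C4 and C6-O9 takes out a fragment of three atoms: C4 with O9 and the carbonyl oxygen. That fragment is carbon dioxide, `O=C=O`. The other fragment is an open chain of four carbons, C2, C7, C5 and C6, and it is `[CH2:2]=[C:7](/[CH:5]=[CH:6]/C)N(C)C(C)=O`. This is a diene with C2 as its methylene end, the amide nitrogen on C7 and the methyl group on C6. The double bond between C5 and C6 is drawn trans, and C6 is a stereocentre in the reactant and none in the product.

Each number in a solvent rests on single points at the gas-phase geometries, in electronic energy at B3LYP-D3(BJ)/def2-SVP, and is set against the gas phase; the barrier is counted from the minimum at the reactant end of the path; up to 0.5 kcal/mol counts as about the same. The calculation gives this step a barrier of 28.2 kcal/mol in the gas phase. For acetonitrile, the conductor-like model lowers the barrier by 3.6 kcal/mol; SMD lowers it by 2.9 kcal/mol. For toluene, the conductor-like model lowers the barrier by 1.9 kcal/mol; SMD lowers it by 1.1 kcal/mol. Of the two solvents in the conductor-like model, acetonitrile gives the lower barrier, by 1.7 kcal/mol. Charges are IAO charges. The labelled atoms are C2, C4, C5, C6, C7 and O9, the ring atoms as drawn; at them C2-C4 and C6-O9 break, C2-C7, C5-C6 and O9-C4 each rise to a double bond, and C7-C5 drops to a single bond. At the transition state the labelled atoms bear 0.24 e more charge, signs aside, than at the reactant end of the path. Of every 100 steps computed alike whose labelled atoms bear over 0.10 e more charge, signs aside, at the transition state, acetonitrile in the conductor-like model lowers the barrier in 71, leaves it about the same in 20 and raises it in 9: this step is one of the 71 with the lower barrier; in SMD acetonitrile lowers this step's barrier.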